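Let us put the starting molecule on the board as it stands at the reactant end, every bond still as drawn: `F/[CH:9]=[CH:2]/COC/[CH:4]=[CH:5]/[CH:7]=[CH2:8]`. On one side of the ether oxygen we have a chain of four labelled carbons, C4, C5, C7 and C8, with double bonds drawn at C5-C4 and C8-C7. On the other side sits the alkene C9-C2, and C9 carries the fluorine. The tether of two methylene groups and the oxygen joins C4 to C2.

Now the product, `F[C@@H:9]1[CH2:8][CH:7]=[CH:5][C@H:4]2COC[C@H:2]21`. C8-C9 forms and C4-C2 forms. C8-C7 drops to a single bond, C5-C4 drops to a single bond, and C9-C2 drops to a single bond. C7-C5 rises to a double bond. So a six-membered carbon ring closes, and it shares one edge with a five-membered ring that holds the oxygen. The shape of the transition state in the calculation is cis.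

What do we want to know? Where on the path does the transition state lie? How far along are the two new bonds when we get there? How high is the barrier? And does the path pass through anything on the way?

Two conventions go in the corner of the board. On bonding, bond orders are Wiberg bond orders in the IAO basis and charges are IAO charges. On energies, what follows is electronic energy at B3LYP-D3(BJ)/def2-SVP in the gas phase wherever nothing else is named, with each barrier counted from the minimum at the reactant end of the path.

We begin our walk where the stretch of bond changes opens, and we look at the two gaps between the carbon ends. In the calculation, 2% into the stretch of the path in which the bonds change, the electronic energy at B3LYP-D3(BJ)/def2-SVP in the gas phase stands at 10.7 kcal/mol above the minimum at the reactant end of the path; C8-C9 is 2.67 Å long (bond order 0.06), C4-C2 is 2.62 Å long (0.05).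

Next we want the top of the profile. According to the computed path, the transition state comes at 43% of the stretch of the path in which the bonds change. For the molecule that means judged by how far the bond changes have come, the transition state is early. The two new bonds are what we look at there, and at the transition state, C8-C9 and C4-C2 are about equally far along.

Beyond the top, we keep our eyes on the same two carbon-carbon distances and on their bond orders. At the next stop, 50% into the stretch of the path in which the bonds change, the electronic energy at B3LYP-D3(BJ)/def2-SVP in the gas phase stands at 20.3 kcal/mol above the minimum at the reactant end of the path; C8-C9 is 2.14 Å long (bond order 0.47), C4-C2 is 2.20 Å long (0.43).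

Where does each new bond cross the middle of its own change? On the computed path C8-C9 reaches half of its change at 52% of the stretch of the path in which the bonds change, and C4-C2 reaches half of its change at 54% of that stretch.

Is there a resting place anywhere between the two ends? As the profile comes out, the path has a single stage.

That leaves the height of the barrier. The path itself has a 21.2 kcal/mol barrier in electronic energy above the minimum at the reactant end of the path at B3LYP-D3(BJ)/def2-SVP in the gas phase. The second treatment, on the same geometries, yields a 26.2 kcal/mol barrier in electronic energy above the minimum at the reactant end of the path at ωB97M-V/def2-TZVP//B3LYP-D3(BJ)/def2-SVP in the gas phase.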